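`N#CC[N:4]=[N+:2]=[N-:8].C[C:9]1=[CH:1]C1`

Student: When somebody quotes the barrier of this cycloaddition, which number do they mean?

Look at the bonds before any number. N4-C1 forms and N8-C9 forms, joining the two ends of the azide `N#CCN=[N+]=[N-]` to the ring double bond of `C[C:9]1=[CH:1]C1`. C1-C9 and N4-N2 each drop to a single bond in the product `C[C@]12C[C@H]1N(CC#N)N=N2`. At the transition state the reacting atoms form a ring of five. That is one saddle point. How high does it lie, in which kind of energy, and counted from where?

A convention has to come before any energy: unless something else is named, an energy here is an electronic energy at ωB97M-V/def2-TZVP on geometries from B3LYP-D3(BJ)/def2-SVP in the gas phase, and a barrier is counted from the separated molecules. Under that convention the calculation finds a 14.7 kcal/mol barrier in electronic energy above the separated molecules at ωB97M-V/def2-TZVP//B3LYP-D3(BJ)/def2-SVP in the gas phase.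

Now go through the kinds of energy in turn. With the vibrational ground level included, the climb comes out as a 15.5 kcal/mol barrier in electronic energy with zero-point energy above the separated molecules at ωB97M-V/def2-TZVP//B3LYP-D3(BJ)/def2-SVP in the gas phase. The enthalpy of activation is the difference in heat content between the saddle point and the starting point, thermal contributions of all motions included. For this pair of molecules it appears as a 15.0 kcal/mol barrier in enthalpy above the separated molecules at ωB97M-V/def2-TZVP//B3LYP-D3(BJ)/def2-SVP in the gas phase. What happens on the way to free energy? The frequencies answer that going from electronic energy to free energy (harmonic, 1 atm) at B3LYP-D3(BJ)/def2-SVP in the gas phase raises the barrier, counted from the separated molecules, by 12.8 kcal/mol. The resulting value is a 27.5 kcal/mol barrier in free energy (harmonic, 1 atm) above the separated molecules at ωB97M-V/def2-TZVP//B3LYP-D3(BJ)/def2-SVP in the gas phase. Treating the softest vibrations differently leads to a 28.2 kcal/mol barrier in free energy (low modes after Grimme, 1 atm) above the separated molecules at ωB97M-V/def2-TZVP//B3LYP-D3(BJ)/def2-SVP in the gas phase. Changing the standard state as well leaves a 26.3 kcal/mol barrier in free energy (low modes after Grimme, 1 M) above the separated molecules at ωB97M-V/def2-TZVP//B3LYP-D3(BJ)/def2-SVP in the gas phase.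

The second question is the starting point. From where else can the count begin, and how much does it matter which zero one takes? Seen from the complex, the same saddle point stands as an 18.5 kcal/mol barrier in electronic energy above the complex of the two partners at ωB97M-V/def2-TZVP//B3LYP-D3(BJ)/def2-SVP in the gas phase. In free energy the computed counterpart is a 20.2 kcal/mol barrier in free energy (low modes after Grimme, 1 M) above the complex of the two partners at ωB97M-V/def2-TZVP//B3LYP-D3(BJ)/def2-SVP in the gas phase. On the level of the geometries themselves, counted from the complex of the two partners the barrier in electronic energy at B3LYP-D3(BJ)/def2-SVP in the gas phase is 5.6 kcal/mol higher than counted from the separated molecules. One caution: in a basis of this size each partner borrows the other's basis functions once the two are close, which lowers the complex and the transition state by a few kcal/mol against the separated molecules (basis-set superposition).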